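The bonds that have to be made and broken carry labels on their heavy atoms in the reaction as drawn: `FC(F)[CH2:6][OH:1].C/[CH:2]=[N:5]/C>>FC(F)[CH:6]=[O:1].C[CH2:2][NH:5]C`. The step drawn here, read from left to right, is an uncatalysed transfer of two hydrogens from an alcohol to an imine. H6-C6 and O1-H1 break, and H6-C2 and H1-N5 form. The alcohol has two carbons: C6 bears O1, H6, a second hydrogen and a difluoromethyl group. The imine carries a methyl group and a hydrogen on C2 and a methyl group on N5. C6-O1 rises to a double bond, and the alcohol becomes an aldehyde with a hydrogen and the difluoromethyl group on C6. C2-N5 drops to a single bond, and the imine becomes an amine: N5 bears the former H1, a methyl group and an ethyl group whose C2 holds the former H6. A solvent model enters by single points alone, on the geometries optimised in the gas phase; each barrier stands above the separated molecules; the level is B3LYP-D3(BJ)/def2-SVP throughout, and the kind of energy is electronic. From the gas phase to a conductor-like polarizable continuum model of acetonitrile this step's barrier goes from 17.1 kcal/mol to 17.8 kcal/mol: a change of +0.7 kcal/mol. Taking the 167 counted steps of the class together, the same change of medium shifts the barrier by +1.3 kcal/mol in the median, and by +0.6 kcal/mol to +1.9 kcal/mol in eight of ten; this step belongs to those counted and lies within that span. Turning to a further step of this class, to get the barrier in the conductor-like model of acetonitrile, add 1.3 kcal/mol to the one in the gas phase; the margin that goes with the estimate is 0.7 kcal/mol, the farthest that the span runs from its median; no error of a continuum model is in that margin, only the spread of the shift; with 0.7 kcal/mol of margin on 1.3 kcal/mol, eight cases of ten share the sign of the shift, while its size runs from +0.6 kcal/mol to +1.9 kcal/mol. With this step's own numbers the rule reads 17.1 kcal/mol plus 1.3 kcal/mol, or 18.4 kcal/mol; the barrier computed in the conductor-like model of acetonitrile is 17.8 kcal/mol, and that leaves 0.6 kcal/mol, inside the margin; had nothing been added, 0.7 kcal/mol would lie between the two. This step's gas-phase barrier is better taken from ωB97M-V/def2-TZVP, which on the same geometries gives 28.2 kcal/mol.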